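`CC(C)O[CH:8]=[CH2:10].FC(F)(F)[C:1](=[O:4])[O:3][OH:2]>>CC(C)O[C@@H:8]1[CH2:10][O:2]1.FC(F)(F)[C:1]([OH:4])=[O:3]`

`N#Cc1ccc([CH:8]=[CH2:10])cc1.FC(F)(F)[C:1](=[O:4])[O:3][OH:2]>>N#Cc1ccc([C@H:8]2[CH2:10][O:2]2)cc1.FC(F)(F)[C:1]([OH:4])=[O:3]`

The two reactions shown share their class: either one, taken from left to right as drawn, is an epoxidation of an alkene by a peracid (the Prilezhaev reaction).

Both reactions use the same peracid on the left-hand side, the one carrying the trifluoromethyl group, and both give trifluoroacetic acid on the right-hand side. Beside the peracid stands an alkene, with C8 and C10 as its double-bonded carbons: a vinyl ether in the isopropoxy member, a substituted styrene in the 4-cyanophenyl member. Beside the acid stands an epoxide, which is a three-membered ring.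

The bond changes are the same in both members. The right-hand side has three bonds that the left-hand side lacks: C10-O2 and C8-O2, which close the ring, and H2-O4 on the acid. Two bonds are gone, O2-H2 and O2-O3. C10-C8 drops to a single bond, C1-O4 drops to a single bond, and O3-C1 rises to a double bond.

The one thing changed is the group on C8. In the isopropoxy member, the isopropoxy group is tied to C8 through its oxygen. In the 4-cyanophenyl member, a benzene ring is tied to C8 through a ring carbon, and the cyano group stands on the ring carbon opposite that one. On each side of both reactions, the group sits directly on C8, an atom whose bonds change: an alkene carbon on the left, an epoxide ring carbon on the right.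

A difference of 1.0 kcal/mol or less is too close to call; above that, the lower reaction energy is the more negative or less positive one; structures are not part of the comparison: reactants and products are the gas-phase ones in both media; one definition serves both members: right-hand side less left-hand side, taken between the separate, relaxed molecules of the two sides; the reaction energies compared are electronic ones, from the single level B3LYP-D3(BJ)/def2-SVP.

The reaction energies in the gas phase are -51.7 kcal/mol (the isopropoxy member) and -49.4 kcal/mol (the 4-cyanophenyl member), so that the isopropoxy member lies 2.3 kcal/mol lower.

In a conductor-like polarizable continuum model of toluene, -53.6 kcal/mol is computed as the reaction energy of the isopropoxy member, -51.2 kcal/mol as that of the 4-cyanophenyl member: a difference of 2.4 kcal/mol, and the isopropoxy member lies lower.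

The difference, the 4-cyanophenyl member's reaction energy less the isopropoxy member's, is itself a reaction energy: that of a formal exchange, the 4-cyanophenyl member's reaction run forwards and the isopropoxy member's run backwards.

From the gas phase to the conductor-like model of toluene, -1.9 kcal/mol is the shift of the isopropoxy member's reaction energy and -1.8 kcal/mol that of the 4-cyanophenyl member's: the difference goes from +2.3 kcal/mol to +2.4 kcal/mol, a change of 0.1 kcal/mol.

The count for this class covers 570 pairs built from 412 reactions: this change of medium shifts a reaction energy by 1.5 kcal/mol and the difference within a pair by 0.2 kcal/mol, median sizes; in eight pairs out of ten the difference changes by at most 0.5 kcal/mol; 314 pairs can be ranked in the gas phase, and in the conductor-like model of toluene the ranking is unchanged in 302, reversed in none and lost, as too close, in 12; this pair is part of that count.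

Given a further pair from this class, estimate the difference in the conductor-like model of toluene by the one in the gas phase; eight times out of ten the two lie within 0.5 kcal/mol; the ranking is kept in 302 of 314 ranked pairs; single reaction energies are shifted at least twice as much, 1.5 kcal/mol against 0.2 kcal/mol in the median; the accuracy of the continuum model is not what these counts test.

For this pair the rule is off by 0.1 kcal/mol, a miss within the 0.5 kcal/mol that covers eight pairs in ten; the isopropoxy member stays the lower member, in the gas phase and in the conductor-like model of toluene.

How often such an estimate holds was counted on some computed cases of the class; for further cases it may hold less often.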